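`C[N+:2](=[CH2:7])[CH-:5]/[CH:9]=[C:6](/C1CC1)[CH3:8]`

In the reactant, C6 carries a cyclopropyl ring and the methyl carbon C8, while N2 carries a methyl group, the methylene carbon C7 and the carbon C5, as the labelled reaction shows: `C[N+:2](=[CH2:7])[CH-:5]/[CH:9]=[C:6](/C1CC1)[CH3:8]>>C[N:2]([CH3:7])/[CH:5]=[CH:9]\[C:6](C1CC1)=[CH2:8]`. The step drawn here, read from left to right, is a [1,6] shift of hydrogen from a methyl group, cis to the dipole on the far carbon of the vinyl group, to the methylene end of a vinyl azomethine ylide, giving an N-methyl-1-aminodiene. The reactant is overall neutral but bears two formal charges, plus on N2 and minus on C5. N2 is double-bonded to C7 and singly bonded to C5. C5 is linked to C9, and C9 is double-bonded to C6. H8 is one of the three hydrogens of the methyl group at C6. The product is an uncharged aminodiene, in which N2 bears three carbons through single bonds and no formal charge remains on N2 or C5. H8-C7 is the new bond on the product side, and H8-C8 is gone: H8 passes from C8 to C7, which becomes a second methyl group on nitrogen. N2-C7 drops to a single bond. C8-C6 rises to a double bond, with C8 as the methylene end of the diene. C9-C5 rises to a double bond, and C6-C9 drops to a single bond, linking the two double bonds of the diene. Reaction energies are differences between the reactant and the product, each at its lowest located minimum; the geometries come from B3LYP-D3(BJ)/def2-SVP and stay the same at both levels; the energies are electronic, in the gas phase. From M06-2X/def2-TZVP to ωB97M-V/def2-TZVP this step's reaction energy goes from -23.9 kcal/mol to -26.2 kcal/mol; the shift is -2.3 kcal/mol. Over 127 counted steps of this class, the median shift is -1.7 kcal/mol, with eight of ten between -2.6 kcal/mol and -1.0 kcal/mol; this step, not one of those counted, lies inside that span. With a further step of this class in hand, take 1.7 kcal/mol off the value at M06-2X/def2-TZVP, and the result estimates that step's reaction energy at ωB97M-V/def2-TZVP, give or take 0.9 kcal/mol (how far that span reaches from its median); that margin is on the change of level alone; a margin of more than half the median (0.9 kcal/mol on 1.7 kcal/mol) leaves the sign of the shift settled in eight cases of ten and its size open between -2.6 kcal/mol and -1.0 kcal/mol: what carries over is which way, not how far. Applied to this step, the rule turns -23.9 kcal/mol into -25.6 kcal/mol (less 1.7 kcal/mol); at ωB97M-V/def2-TZVP the calculation gives -26.2 kcal/mol, a gap of 0.6 kcal/mol, inside the margin; the rule aside, 2.3 kcal/mol separates the value at M06-2X/def2-TZVP from the value at ωB97M-V/def2-TZVP.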